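Groups on the reacting atoms, read off the drawing before anything else: `Clc1ccc(/[CH:3]=[S+:7]/[O-:8])cc1.c1csc([C:6]#[CH:5])c1>>Clc1ccc([C@@H:3]2[S:7][O:8][C:6](c3cccs3)=[CH:5]2)cc1`. Take `[O-:8]/[S+:7]=[CH:3]/c1ccc(Cl)cc1`: C3 carries one hydrogen and a benzene ring, and that ring has a chlorine para to C3. C3 is doubly bonded to S7, S7 bears the formal plus charge, and O8 bears the formal minus charge. S7 has only C3 and O8 as neighbours, and O8 has only S7. Now `[CH:5]#[C:6]c1cccs1`: C5 is the alkyne end and carries only its hydrogen. C6 is the inner alkyne carbon and carries a thiophene ring, joined through the ring carbon next to the ring sulfur.

The step drawn here, read from left to right, is a 1,3-dipolar cycloaddition of a sulfine (a thiocarbonyl oxide) to an alkyne.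

Now the bonds, straight from the labels. C3-C5 forms, joining the carbon with the para-chlorophenyl group to the alkyne end with the hydrogen. O8-C6 forms, joining the oxygen to the alkyne carbon with the thiophene ring. So the chain C3, S7, O8 is tied to the alkyne at both of its ends, and two new bonds form. C3-S7 drops to a single bond. C5-C6 drops to a double bond. O8-S7 is drawn as a single bond on both sides of the arrow.

Reading the product `Clc1ccc([C@H:3]2[CH:5]=[C:6](c3cccs3)[O:8][S:7]2)cc1` atom by atom: a new ring of five atoms runs C3, S7, O8, C6, C5 and back to C3. C3 now has four different neighbours: its hydrogen, the para-chlorophenyl group, S7 and C5. The drawing gives it a defined configuration. S7 still has two neighbours, C3 and O8, and the formal charges on S7 and O8 are gone. C5 keeps its hydrogen and is doubly bonded to C6. C6 holds the thiophene ring and O8, so the ring oxygen and the thiophene ring share one carbon of the new double bond. The chlorine, the benzene ring and the thiophene ring appear unchanged on the product side, and none of their bonds is among those that change. At the saddle point the reacting atoms C3, S7, O8, C6 and C5 form a ring of five atoms.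

Counted from the complex of the two partners, the energies are electronic, at B3LYP-D3(BJ)/def2-SVP in the gas phase; how far a bond has come is measured by the share made of its change in Wiberg bond order from end to end of the path. 14.3 kcal/mol is the barrier, -55.4 kcal/mol the reaction energy. The saddle point in numbers: C3-C5 2.06 Å (bond order 0.42) and O8-C6 2.42 Å (bond order 0.20). On the mean the two forming bonds have come 30% of their way at the saddle point; the 405 steps of its class computed alike show a median of 30%, eight of ten between 28% and 31%: this step lies at that median. Cut in two at their median reaction energy, -57.5 kcal/mol, these steps stand so: the more downhill half has its saddle points at a median of 29%, the other half at 30%: within a point of each other: in this class the two halves do not part; this step is of the less downhill half. The 87 classes computed alike, cut in three by their median reaction energies: in the most downhill third (-107.9 kcal/mol to -31.5 kcal/mol) the classes' saddle points lie at a median of 27%, in the middle third at 39%, in the third at the uphill end (-9.5 kcal/mol to +39.7 kcal/mol) at 51%; this step's class, at -57.5 kcal/mol, is of the first third; for related steps textbooks know this direction, the more downhill the earlier the saddle point, as the Hammond postulate. Within 2 points of the median of this step's class: there lie eight of ten or more of its steps, and so much a next step of the class has to allow for. Oxidised sulfur needs a larger basis than def2-SVP. With the geometries unchanged, a better level, ωB97M-V/def2-TZVP, gives this step a barrier of 21.4 kcal/mol and a reaction energy of -49.4 kcal/mol. At ωB97M-V/def2-TZVP the median reaction energy for this step's class would be about -50 kcal/mol in place of -57.5 kcal/mol.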